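Let us start from the drawing, with the groups that sit on the reacting atoms: `C/[CH:3]=[CH:8]/[CH2:9][O:6][CH:7]=[CH2:4]>>C[C@H:3]([CH2:4][CH:7]=[O:6])[CH:8]=[CH2:9]`. As drawn, from left to right, this step is a Claisen-type [3,3]-sigmatropic rearrangement of an allyl vinyl or allyl aryl ether, sulfide or amine.

What is the reactant? It is an open chain with one oxygen in it, O6, and that oxygen carries two different carbon groups. On one side stands a vinyl group: C7 bears one hydrogen and is doubly bonded to C4, a methylene end. On the other side stands a butenyl chain: C9 is a methylene bonded to O6 and to C8, and C8 is doubly bonded to C3. What sits at C3? A methyl group and one hydrogen. The double bond between C8 and C3 is drawn trans, with the methyl group and C9 on opposite sides. That methyl group is the one substituent on the allyl vinyl skeleton, and it stands on a reacting atom.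

Which bonds change? C4-C3 forms, a new carbon-carbon bond between the two ends of the reacting chain. O6-C9 breaks. C7-O6 rises to a double bond, and C9-C8 rises to a double bond. C4-C7 drops to a single bond, and C8-C3 drops to a single bond. What shape do the reacting atoms take at the saddle point? There they form a ring of six atoms, a boat.

What is new in the product? An aldehyde group, C7 with O6, stands on the methylene C4, a vinyl group of C8 and C9 ends the chain, and C3 now bears four different groups: hydrogen, methyl, C4 and C8.

Electronic energies in the gas phase, barriers from the reactant at its lowest located minimum; both levels on geometries from B3LYP-D3(BJ)/def2-SVP. This step's barrier is 32.0 kcal/mol at B3LYP-D3(BJ)/def2-SVP and 37.8 kcal/mol at ωB97M-V/def2-TZVP: it moves by +5.8 kcal/mol. That move has a median of +6.1 kcal/mol in its class (2,091 steps computed alike) and runs from +4.8 kcal/mol to +7.6 kcal/mol in eight of ten: this step lies inside that span. What to allow for on a next step of this class computed alike: 1.5 kcal/mol around the barrier at B3LYP-D3(BJ)/def2-SVP with the class's median added, as in eight of ten or more of these steps. For this step too the sum came within the allowance: 38.1 kcal/mol, 0.3 kcal/mol from its barrier at ωB97M-V/def2-TZVP.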